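I start where the forecaster started, with the structures alone and a first thought about them. The step as drawn is `C[C:8]#[N+:1][CH2-:9].C[C:4]#[C:5]c1ccc(F)cc1>>C[C:8]1=[N:1][CH2:9][C:4](C)=[C:5]1c1ccc(F)cc1`. The forecaster thought of a dipole adding across a triple bond to close a ring. As drawn, from left to right, this step is a 1,3-dipolar cycloaddition of a nitrile ylide to an alkyne. Partner A is `[CH2-:9][N+:1]#[C:8]C`, which bears N1, C8 and C9, and partner B is `C[C:4]#[C:5]c1ccc(F)cc1`, which bears C4 and C5.

I read the drawing next. N1 stands between C8 and C9 in partner A. C8 carries a methyl group, and C9 is a methylene end with a formal negative charge. N1 carries the formal positive charge. In partner B a triple bond joins C4 and C5. C4 carries a methyl group and C5 carries the fluorophenyl ring. Two bonds form: C8-C5 and C9-C4. The product is drawn as a ring of five atoms with one nitrogen in it. In that drawn product C5-C4 is a double bond, and C8-N1 has also dropped from a triple to a double bond. I fix those facts and move to the expectations.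

The forecaster reasoned that nitrile ylides were among the more reactive dipoles. It reasoned that the negative charge on C9 was poorly delocalized. The forecaster expected even a neutral alkyne like partner B to react readily. It thought the methyl group on C4 would slightly deactivate the alkyne. It thought the fluorophenyl group on C5 would help through conjugative polarization. The forecaster pictured the barrier above the complex of the two partners as the balance of these effects.

Then the two forming bonds. The forecaster took C9 for the nucleophilic end (probably wrongly, since in a simple nitrile ylide that is usually the nitrile carbon, here C8) and argued that C9 should attack C4. It mistakenly expected an electron deficit to develop on C5, where the aryl ring could stabilize it, though nucleophilic attack on C4 would build up negative charge on C5. In line with its probably mistaken view of C9, the forecaster judged C8 to be the less nucleophilic end of the dipole. It expected C9-C4 to be short at the saddle point, and it expected C8-C5 to stay long.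

Then the look of the saddle point. The forecaster reasoned that turning a triple bond and a high-energy dipole into two new sigma bonds should release a great deal of energy. It concluded that the saddle point should come early, and it pictured both forming bonds still distant from their final lengths.

Those are the expectations, and I leave them there. Now I turn to the calculation. Energies are given in electronic energy at ωB97M-V/def2-TZVP//B3LYP-D3(BJ)/def2-SVP in the gas phase, unless something else is named, and a barrier is counted from the complex of the two partners.

I begin with the frontier orbitals. Partner A has the HOMO of partner A at -5.3 eV at B3LYP-D3(BJ)/def2-SVP and the LUMO of partner A at -0.1 eV at B3LYP-D3(BJ)/def2-SVP. Partner B has the HOMO of partner B at -6.2 eV at B3LYP-D3(BJ)/def2-SVP and the LUMO of partner B at -0.9 eV at B3LYP-D3(BJ)/def2-SVP. The gap from the HOMO of partner A to the LUMO of partner B at B3LYP-D3(BJ)/def2-SVP, 4.5 eV, is smaller than the gap from the HOMO of partner B to the LUMO of partner A at B3LYP-D3(BJ)/def2-SVP, 6.1 eV.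

Now the height of the step. The climb comes out as a 14.3 kcal/mol barrier in electronic energy above the complex of the two partners at ωB97M-V/def2-TZVP//B3LYP-D3(BJ)/def2-SVP in the gas phase. The blind forecast of 14.0 kcal/mol for the barrier in electronic energy above the complex of the two partners at ωB97M-V/def2-TZVP//B3LYP-D3(BJ)/def2-SVP in the gas phase came out 0.3 kcal/mol too low, which counts as a hit.

I want the saddle point itself. It has a single imaginary frequency of 327i cm-1. C8-C5 makes up 30% of the stretching of the two forming bonds in the imaginary mode, and C9-C4 makes up 70% of the stretching of the two forming bonds in the imaginary mode. Along the path the bonds change in one stage.

Now the bond lengths, one at a time. The optimised structure has C8-C5 at 2.47 Å at the transition state. The forecast of 2.65 Å for C8-C5 came out 0.18 Å too long. I take the other forming bond and write down C9-C4 at 2.48 Å. The forecast of 2.15 Å for C9-C4 came out 0.33 Å too short. C8-C5 at the transition state, 2.47 Å, and C9-C4, 2.48 Å, are about the same.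

I follow the path to its end, where the ring stands closed. There I find C8-C5 at 1.49 Å at the product end of the path and C9-C4 at 1.51 Å. The whole step carries a -90.2 kcal/mol reaction energy in electronic energy between the minima at the two ends of the path at ωB97M-V/def2-TZVP//B3LYP-D3(BJ)/def2-SVP in the gas phase.

I go back to the saddle point for a measure of bonding. The bond orders are of Wiberg's kind, in the IAO basis and the charges are IAO charges, at B3LYP-D3(BJ)/def2-SVP. I check the charge on each partner. Partner A has given up 0.15 e of charge at the transition state, and partner B has taken up 0.15 e of charge at the transition state. The forming bonds stand at a bond order of 0.17 for C8-C5 at the transition state and a bond order of 0.21 for C9-C4. Beside them I note a bond order of 2.53 for C5-C4 and a bond order of 1.41 for C9-N1. I add a synchronicity of 0.86 at the transition state.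

How far have the forming bonds come? C8-C5 has covered 16% of the way to its product bond order at the transition state, and C9-C4 has covered 21% of the way to its product bond order. On average the two forming bonds stand at 18% of their change in bond order. The blind forecast that the transition state would be early holds: the saddle point is early.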